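The nitro member: `[CH2:5]=[N+:1]=[N-:9].C[C:4]([N+](=O)[O-])=[CH2:7]>>C[C@@:4]1([N+](=O)[O-])[N:9]=[N:1][CH2:5][CH2:7]1`. The hydroxymethyl member: `[CH2:5]=[N+:1]=[N-:9].C[C:4](CO)=[CH2:7]>>C[C@:4]1(CO)[N:9]=[N:1][CH2:5][CH2:7]1`. One class holds both reactions shown: taken from left to right as drawn, either one is a 1,3-dipolar cycloaddition of a diazo compound to an alkene.

One group is exchanged between the two reactions: the nitro member carries a nitro group on C4, the hydroxymethyl member a hydroxymethyl group on C4, bonded there through its carbon. On the left-hand side of each stands diazomethane, with C5 doubly bonded to N1, N1 doubly bonded to N9, and formal charges on N1 and N9. Beside it stands an alkene whose C4 is doubly bonded to the methylene carbon C7 and also bears a methyl group. On the right-hand side of each stands one molecule with a ring of five atoms: C4, N9, N1, C5, C7. In both reactions C5-C7 and N9-C4 are new bonds. C5-N1 drops to a single bond, C7-C4 drops to a single bond, and the formal charges on N1 and N9 are gone. The changed group sits directly on C4, an atom whose bonds change: on the alkene carbon at the left, on the ring carbon bonded to N9 at the right.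

What is compared throughout is the electronic reaction energy in the gas phase; the same structures, those optimised at B3LYP-D3(BJ)/def2-SVP, are used at both levels; right-hand side less left-hand side, taken between the separate, relaxed molecules of the two sides: that is either member's reaction energy; reaction energies are ranked with their signs, the more negative being the lower, and not ranked at 1.0 kcal/mol or less apart. For the reaction energy at B3LYP-D3(BJ)/def2-SVP the calculation returns -33.6 kcal/mol for the nitro member and -37.0 kcal/mol for the hydroxymethyl member; the two differ by 3.4 kcal/mol, with the hydroxymethyl member the lower. The nitro member has a reaction energy of -39.2 kcal/mol at ωB97M-V/def2-TZVP, the hydroxymethyl member one of -41.8 kcal/mol: the hydroxymethyl member is lower in reaction energy by 2.6 kcal/mol. The difference, the hydroxymethyl member's reaction energy less the nitro member's, is itself a reaction energy: that of a formal exchange, the hydroxymethyl member's reaction run forwards and the nitro member's run backwards. The shifts from B3LYP-D3(BJ)/def2-SVP to ωB97M-V/def2-TZVP are -5.6 kcal/mol (the nitro member) and -4.8 kcal/mol (the hydroxymethyl member); with its sign, the difference is -3.4 kcal/mol before and -2.6 kcal/mol after the change, 0.8 kcal/mol apart. From 150 reactions of this class 132 pairs were formed and counted: one reaction energy shifts by 5.8 kcal/mol and a pair's difference by 0.5 kcal/mol (median sizes); in eight pairs out of ten the difference changes by 1.3 kcal/mol at most; a lower member is named at B3LYP-D3(BJ)/def2-SVP in 92 pairs; at ωB97M-V/def2-TZVP that member stays lower in 77, gives way in none, and the call is too close in 15; that count includes this pair. For one more pair from the class, take the difference at ωB97M-V/def2-TZVP to be its value at B3LYP-D3(BJ)/def2-SVP: within 1.3 kcal/mol of that value eight times out of ten; of the 92 ranked pairs the ranking survives in 77; one reaction energy alone shifts by 5.8 kcal/mol in the median, at least double the 0.5 kcal/mol of a difference; whether either level is right in itself, these counts do not say. For this pair the rule is off by 0.8 kcal/mol, a miss within the 1.3 kcal/mol that covers eight pairs in ten; and the hydroxymethyl member keeps the lower reaction energy from B3LYP-D3(BJ)/def2-SVP to ωB97M-V/def2-TZVP.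

How often such an estimate holds was counted on some computed cases of the class; for further cases it may hold less often.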